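Question: what does the step `N#CC[C:1]#[N+:8][S-:5].CC[C:6](C=O)=[CH2:7]>>CC[C@:6]1(C=O)[C:1](CC#N)=[N:8][S:5][CH2:7]1` make of its two molecules, atom by atom?

The step drawn here, read from left to right, is a 1,3-dipolar cycloaddition of a nitrile sulfide to an alkene.

On the left, C1 of the nitrile sulfide `N#CC[C:1]#[N+:8][S-:5]` carries a cyanomethyl group and is triply bonded to N8, which bears a formal positive charge. N8 is bonded to S5, the end atom, which bears a formal negative charge. The alkene `[CH2:7]=[C:6](C=O)CC` has its double bond between C6 and C7: C6 carries an ethyl group and a formyl group, and C7 is a methylene end. On the right stands a single molecule, `CC[C@@:6]1(C=O)[CH2:7][S:5][N:8]=[C:1]1CC#N`, with a five-membered ring of three carbons, one nitrogen and one sulfur, and with no formal charges. Two new bonds are present there: C1-C6 forms between the carbon of the nitrile sulfide and the alkene carbon with the two groups, and S5-C7 forms between the sulfur end and the methylene end. C1-N8 is a double bond in the product, and C6-C7 drops to a single bond. C6 is a stereocentre in the product, drawn as one enantiomer, and bears the ethyl group, the formyl group, C1 and C7.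

One set of geometries, optimised at B3LYP-D3(BJ)/def2-SVP, serves both levels; reaction energies are differences between the separate, relaxed molecules of the two sides; electronic energies in the gas phase are used throughout. This step's reaction energy is -44.4 kcal/mol at B3LYP-D3(BJ)/def2-SVP and -52.5 kcal/mol at ωB97M-V/def2-TZVP; the shift is -8.1 kcal/mol. Among the 792 steps counted for this class, shifts run from -9.4 kcal/mol to -6.3 kcal/mol in eight cases of ten, with a median of -7.6 kcal/mol; this step is among those counted and lies inside that span. With a further step of this class in hand, its reaction energy at B3LYP-D3(BJ)/def2-SVP less 7.6 kcal/mol stands for the one at ωB97M-V/def2-TZVP; the margin is 1.8 kcal/mol (how far the span above reaches from its median); such a margin covers the move from one level to the other and says nothing of the error left at the second. Applied to this step, the rule turns -44.4 kcal/mol into -52.0 kcal/mol (less 7.6 kcal/mol); at ωB97M-V/def2-TZVP the calculation gives -52.5 kcal/mol; the difference, 0.5 kcal/mol, is inside the margin.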